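`[CH:2]#[N+:6][S-:5].CC(C)[C:1]1=[CH:7]CCC1`

C2 of `[CH:2]#[N+:6][S-:5]` carries a single hydrogen and is triply bonded to N6, which bears the formal positive charge. S5, at the other end of the chain, bears the formal negative charge and no further group. In the alkene `CC(C)[C:1]1=[CH:7]CCC1` the double bond joins C1 and C7, both members of a cyclopentene ring. C1 bears the isopropyl group and a ring methylene; C7 bears one hydrogen and the other ring methylene. The two ends of the double bond carry different groups, and the two ends of the chain are different atoms. Two orientations are open.

In one orientation, the isopropyl-bearing carbon at sulfur path, the new bonds are C2-C7 and S5-C1, and the product is `CC(C)[C@@:1]12CCC[C@@H:7]1[CH:2]=[N:6][S:5]2`. In the other, the isopropyl-bearing carbon at carbon path, the new bonds are C2-C1 and S5-C7, and the product is `CC(C)[C@:1]12[CH:2]=[N:6][S:5][C@H:7]1CCC2`. On either path C1-C7 drops to a single bond, and the triple bond C2-N6 becomes the double bond of the product. The new ring holds C1, C7, C2, N6 and S5 in both products. C1 ends up without a hydrogen in both, bonded to S5 in one product and to C2 in the other.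

The forecaster reasoned from the structures alone. The forecaster reasoned that C2 would be the electron-poor terminus with the largest share of the empty orbital. It thought that S5 would be the soft terminus with the large lobe of the filled orbital. On the alkene, C7 was thought to have the larger filled-orbital lobe. The forecaster judged that C1 would best bear positive character. Matching large lobe to large lobe would then pair C2 with C7 and S5 with C1. The forecaster argued that C1 would accept the long carbon-sulfur bond most readily because sulfur would have nothing attached to it. The rival pairing would ask the shorter carbon-carbon bond to form at C1 and would place sulfur on the less electrophilic C7. The forecaster expected that the isopropyl-bearing carbon at sulfur path would have the lower barrier.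

Barriers are counted from the separated molecules; unless something else is named they are given in electronic energy, in the gas phase, at ωB97M-V/def2-TZVP//B3LYP-D3(BJ)/def2-SVP. The blind forecast that the isopropyl-bearing carbon at sulfur path would have the lower barrier does not hold: the barrier in electronic energy above the separated molecules at ωB97M-V/def2-TZVP//B3LYP-D3(BJ)/def2-SVP in the gas phase on the isopropyl-bearing carbon at carbon path, 9.1 kcal/mol, and that on the isopropyl-bearing carbon at sulfur path, 9.5 kcal/mol, are about the same.

The build of each saddle point is the next question. Bond orders are Wiberg bond orders in the IAO basis, at B3LYP-D3(BJ)/def2-SVP. The calculation locates one saddle point with 2.20 Å for C2-C7 and 3.07 Å for S5-C1 at the transition state of the isopropyl-bearing carbon at sulfur path. In terms of bond order, C2-C7 has made 29% of its change in bond order, and S5-C1 has made 19% of its change in bond order.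

The rival orientation has its own saddle point, with 2.21 Å for C2-C1 and 2.89 Å for S5-C7 at the transition state of the isopropyl-bearing carbon at carbon path. Its bond orders complete the description: C2-C1 has made 29% of its change in bond order, and S5-C7 has made 23% of its change in bond order. As for where these saddle points stand on the way to the products, the transition state is early in both paths.

Placed beside each other, the barrier in electronic energy above the separated molecules at ωB97M-V/def2-TZVP//B3LYP-D3(BJ)/def2-SVP in the gas phase of the isopropyl-bearing carbon at sulfur path and that of the isopropyl-bearing carbon at carbon path lie 0.4 kcal/mol apart, which counts as about the same. The isopropyl-bearing carbon at carbon path and the isopropyl-bearing carbon at sulfur path lie too close to name a winner.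

The two products can be set side by side in the same way: the reaction energy in electronic energy between the separate, relaxed molecules of the two sides at ωB97M-V/def2-TZVP//B3LYP-D3(BJ)/def2-SVP in the gas phase on the isopropyl-bearing carbon at carbon path, -54.5 kcal/mol, and that on the isopropyl-bearing carbon at sulfur path, -53.9 kcal/mol, are about the same.

The energies of the geometry optimisation itself offer one further look at the two barriers: the barrier in electronic energy above the separated molecules at B3LYP-D3(BJ)/def2-SVP in the gas phase on the isopropyl-bearing carbon at carbon path, 4.1 kcal/mol, and that on the isopropyl-bearing carbon at sulfur path, 3.8 kcal/mol, are about the same.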